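How far along its path does the saddle point of the step `COC(=O)[C@@:7]12C[C@@H](c3ccco3)[C@@H:2]([CH:9]=[CH:4]1)[O:1][C:5]2=O>>COC(=O)[C:7]1=[CH:4][CH:9]=[CH:2][C@H](c2ccco2)C1.O=[C:5]=[O:1]` lie, how does that go with the reaction energy, and does this step go with its class?

C7-C5 and C2-O1 have to be broken; as for bonds to be made, each pair of labelled atoms bonded in the products is already bonded in the reactant. The step drawn here, read from left to right, is a retro-Diels-Alder loss of carbon dioxide from the bicyclic adduct of a 2-pyrone and an alkene.

The reactant is a bicyclic lactone with two bridgehead carbons, C7 and C2, linked by three bridges of two atoms each. One bridge is C4 and C9, two carbons with one hydrogen each and a double bond between them. A second is C5 and O1: C5 is the lactone carbonyl carbon, bonded to C7, to O1 and to its carbonyl oxygen, and O1 links C5 to C2. The third bridge is a methylene carbon on C7 and, next to it, a carbon that carries one hydrogen and a furan ring and is bonded to C2.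

C7 has four carbon neighbours and no hydrogen: C4, C5, the methylene carbon and the carbonyl carbon of a methyl ester group. The ester group therefore stands directly on a reacting atom. C2 carries one hydrogen beside O1 and C9, and the furan ring stands on its neighbour, joined through the furan carbon next to the furan oxygen.

Breaking C7-C5 and C2-O1 takes the bridge of C5 and O1 out of the bicyclic frame as one molecule. That molecule is carbon dioxide: O1-C5 rises to a double bond, and C5 keeps its carbonyl oxygen, so two oxygens stand on C5. The other two bridges remain as a carbocycle of six members. In it C7-C4 rises to a double bond, C9-C2 rises to a double bond, and C4-C9 drops to a single bond, so C7, C4, C9 and C2 form a diene chain with C7 and C2 at its ends. The ester group now stands on the diene end C7, which has three neighbours. C2, at the other end, keeps its hydrogen and its bond to the carbon that bears the furan ring. That carbon and the methylene carbon close the ring between C2 and C7. One molecule goes in and two come out.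

Counted from the minimum at the reactant end of the path, the energies are electronic, at B3LYP-D3(BJ)/def2-SVP in the gas phase; how far a bond has come is measured by the share made of its change in Wiberg bond order from end to end of the path. 29.5 kcal/mol is the barrier, -14.2 kcal/mol the reaction energy. At the saddle point C7-C5 measures 1.84 Å (bond order 0.54) and C2-O1 measures 2.13 Å (bond order 0.29). On the mean the two breaking bonds have come 54% of their way at the saddle point; the 246 steps of its class computed alike show a median of 54%, eight of ten between 53% and 55%: this step lies at that median. Up to a reaction energy of -9.5 kcal/mol, their median, these steps make up the more downhill half, with saddle points at a median of 54%; the other half at 54%: within a point of each other: in this class the two halves do not part; this step is of the more downhill half. Three classes, computed alike and ordered by their median reaction energies, each with that median and, behind it, the median of how far the bonds have come at its saddle points: 207 steps of the kind a 1,3-dipolar cycloaddition of a nitrile ylide to an alkyne: -86.8 kcal/mol, 19%; this step's own class, 246 steps: -9.5 kcal/mol, 54%; 328 steps of the kind a loss of carbon monoxide from a furan-2,3-dione to an alpha-oxoketene: +19.0 kcal/mol, 68%. Of every 100 steps of this step's class 0 have the bond in C7-C5's place further along at the saddle point, 100 the one in C2-O1's place, and in 0 the two are level or no call can be made; in this step C2-O1 is the further along. In this step's class the bonds have come within one point of the class's median in eight of ten or more of the steps: so much to allow for on a next step of the class. With the geometries unchanged, a better level, ωB97M-V/def2-TZVP, gives this step a barrier of 36.9 kcal/mol and a reaction energy of -9.8 kcal/mol.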